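`COC(=O)C[C:8]#[N+:5][S-:7].C1C[C:2](=[O:3])CCO1`

Which of the bonds C8-C2, S7-O3, C2-O3 and C8-N5 have to be made, and which broken? You can work that out from the reaction as drawn: `COC(=O)C[C:8]#[N+:5][S-:7].C1C[C:2](=[O:3])CCO1>>COC(=O)C[C:8]1=[N:5][S:7][O:3][C:2]12CCOCC2`.

The step drawn here, read from left to right, is a 1,3-dipolar cycloaddition of a nitrile sulfide to a carbonyl group. This way round is one of two ways in which these two partners could add; calculation alone does not settle which way such partners take in an experiment.

What do you have on the left? One molecule is the nitrile sulfide, built on the chain of C8, N5 and S7. C8 is triple-bonded to N5, N5 carries a formal positive charge, and S7 carries a formal negative charge. What sits at C8? It bears a methylene group, and that methylene carries a methyl ester group. The other molecule is a ketone in a six-membered ring, and that ring also holds an ether oxygen. Its carbonyl carbon is C2, joined to two ring methylene groups, and its carbonyl oxygen is O3.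

What do you have on the right? You have one neutral molecule with a five-membered ring and a six-membered ring, and the two rings share one carbon. That shared carbon is C2. From C2, the new ring runs through C8, N5, S7 and O3, and back to C2.

Which bonds are new? C8-C2 forms, joining the nitrile carbon to the carbonyl carbon, and S7-O3 forms, joining sulfur to oxygen. And which are gone? No pair of atoms comes apart. C2-O3 drops to a single bond, and C8-N5, drawn triple on the left, is drawn double on the right. The formal charges on N5 and S7 are gone as well.

All energies are electronic energies in the gas phase; reaction energies are differences between the separate, relaxed molecules of the two sides; both levels are run on one set of geometries, from B3LYP-D3(BJ)/def2-SVP. This step's reaction energy reads -17.6 kcal/mol at B3LYP-D3(BJ)/def2-SVP and -16.7 kcal/mol at B3LYP-D3(BJ)/def2-TZVP; that is a shift of +0.9 kcal/mol. For this class (67 counted steps), the median shift is +3.0 kcal/mol and eight of ten fall between +2.2 kcal/mol and +3.8 kcal/mol; this step is not among those counted; it lies under that span. On a further step of the class, add 3.0 kcal/mol to the value at B3LYP-D3(BJ)/def2-SVP, and the result estimates that step's reaction energy at B3LYP-D3(BJ)/def2-TZVP, with a margin of 0.8 kcal/mol, as far as that span reaches from the median; that margin is on the change of level alone. For this step the rule yields -17.6 kcal/mol plus 3.0 kcal/mol, that is -14.6 kcal/mol, against -16.7 kcal/mol at B3LYP-D3(BJ)/def2-TZVP; the two values lie 2.1 kcal/mol apart, outside the margin; the rule aside, only 0.9 kcal/mol separates the value at B3LYP-D3(BJ)/def2-SVP from the value at B3LYP-D3(BJ)/def2-TZVP: the estimate lies further off than that. On the same geometries the more reliable ωB97M-V/def2-TZVP gives this step a reaction energy of -27.8 kcal/mol.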